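Look at what is drawn before anything else. The reactant `NC(=O)[CH:5]=[C:6]=O` carries a primary amide group on C5, and C5 is doubly bonded to C6, which in turn is doubly bonded to an oxygen atom. Its partner is dihydrogen, `[H][H]`. You have two hydrogen atoms to place, so where can they go?

In channel 2, `NC(=O)[CH:5]=[C:6]=O.[H][H]>>NC(=O)[CH2:5][CH:6]=O`, both go onto the carbon-carbon double bond. C5-Ha forms, C6-Hb forms and Ha-Hb breaks. The product is one molecule, an aldehyde with the amide group intact, and the reacting atoms make a ring of four at the saddle point.

In channel 1, `N[C:8](=O)[CH:5]=[C:6]=[O:1].[H][H]>>N[CH:8]=O.[OH:1][C:6]#[CH:5]`, the hydrogen atoms go to the two outer positions. C8-Hb forms at the amide carbon, O1-Ha forms at the terminal oxygen, while Ha-Hb breaks and C8-C5 breaks. Two molecules result, `NC=O` and `C#CO`, and the ring of reacting atoms counts six.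

What would you say from the structures alone? A forecaster who saw no number reasoned that a four-membered ring would force both hydrogen atoms into a tight arrangement. It reasoned that the bond between the hydrogen atoms would be hard to stretch there without compensation. The forecaster thought the amide group would give no help in that channel. For the six-membered ring the forecaster pictured a geometrically relaxed transfer, though it expected the breaking of a carbon-carbon bond and the less stable products to add some cost. The forecaster expected that channel 1 would win clearly.

Now the transition states, and a word on terms: by bond order is meant the Wiberg bond order in the IAO basis, at B3LYP-D3(BJ)/def2-SVP on the data set's geometries. How far has each bond of the four-membered ring come? The calculation gives that Ha-Hb has made 75% of its change in bond order at the transition state of channel 2, and C6-Hb has made 60% of its change in bond order. For the third bond, C5-Ha has made 25% of its change in bond order. On the pair at the two carbon atoms: C6-Hb is further along than C5-Ha at the transition state of channel 2.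

Turn to the six-membered ring. There the calculation gives that C8-C5 has made 69% of its change in bond order at the transition state of channel 1, and Ha-Hb has made 51% of its change in bond order. For the two new bonds to hydrogen, C8-Hb has made 44% of its change in bond order, and O1-Ha has made 38% of its change in bond order. On how evenly the bonds share the change: the synchronicity at the transition state of channel 1, 0.87, is larger than that at the transition state of channel 2, 0.73. On the position of both saddle points: the transition state is central in both channels.

How high do the two saddle points stand? You need a convention for that: the level is B3LYP-D3/TZVP in the gas phase and the energies are given in electronic energy, unless something else is named; a barrier is counted from the separate reactants, each as the data set optimised it on its own. The energies are the RGD1 data set's own, at B3LYP-D3/TZVP; the set assigned each saddle point to its reaction with a trained classifier and reports no path followed from any of them at a DFT level; bond orders and charges are ours, at B3LYP-D3(BJ)/def2-SVP on the data set's geometries. On the two barriers, the calculation finds that the blind forecast that channel 1 would have the lower barrier does not hold: the barrier in electronic energy at B3LYP-D3/TZVP in the gas phase (above the separate reactants, each as the data set optimised it on its own) on channel 1, 78.5 kcal/mol, is higher than that on channel 2, 53.0 kcal/mol. By the calculation, the barrier in electronic energy at B3LYP-D3/TZVP in the gas phase (above the separate reactants, each as the data set optimised it on its own) of channel 2 lies 25.5 kcal/mol below that of channel 1. With that, channel 2 is favoured over channel 1, of the channels that the data set holds from this reactant. On the size of the gap: the blind forecast of 12.0 kcal/mol for the gap by which channel 1 would lie below the other, both barriers taken in electronic energy at B3LYP-D3/TZVP in the gas phase (above the separate reactants, each as the data set optimised it on its own), came out 37.5 kcal/mol too large. For the two product sides the calculation gives that the reaction energy in electronic energy at B3LYP-D3/TZVP in the gas phase (between the molecules of the two sides, each as the data set optimised it on its own) on channel 1, 29.3 kcal/mol, is higher than that on channel 2, -31.3 kcal/mol.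

One bond is common to both channels, the one between the two hydrogen atoms. How does its share of change at the transition state go with the barrier? In this pair the lower barrier in electronic energy at B3LYP-D3/TZVP in the gas phase goes with the larger share of its change in bond order that Ha-Hb has made at the transition state.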